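`C/[CH:6]=[CH:7]\C.[NH2:8][C:2]#[CH:4]`

Both reactions use the same partner, `[CH:4]#[C:2][NH2:8]`, an aminoalkyne with an N-H bond on N8 and a terminal alkyne carbon, C4. Both alkenes carry a methyl group on C7. In both, the reacting atoms form a ring of six atoms at the transition state. H8 goes from N8 to C6 while C4 bonds to C7. As drawn, the methyl case is `C/[CH:6]=[CH:7]\C.[NH2:8][C:2]#[CH:4]>>C[CH2:6][CH:7](C)[CH:4]=[C:2]=[NH:8]`.

The one change is the group on C6. The methyl member has the alkene `C/C=C\C`, and the amino member has `C/C=C\N`. The varied group sits directly on an atom that gains a bond, the carbon that takes up H8. What does this swap do to the barrier? How far has each of the three forming and breaking bonds come at the top of the path in each case?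

A word on the energies: what follows is electronic energy at ωB97M-V/def2-TZVP on geometries from B3LYP-D3(BJ)/def2-SVP in the gas phase wherever nothing else is named, with each barrier counted from the complex of the two partners. The calculation finds that from the methyl member to the amino member the barrier in electronic energy above the complex of the two partners at ωB97M-V/def2-TZVP//B3LYP-D3(BJ)/def2-SVP in the gas phase goes up by 5.8 kcal/mol, from 33.9 kcal/mol to 39.7 kcal/mol.

Now the two transition states, bond by bond. A note on terms: by bond order is meant the Wiberg bond order in the IAO basis, at B3LYP-D3(BJ)/def2-SVP. The group stands on C6. The bond to ask about at the start is C6-H8. Computed side by side, the share of its change in bond order that C6-H8 has made at the transition state of the amino member, 13%, is smaller than that at the transition state of the methyl member, 32%. H8 comes from N8, and the next bond to look at is N8-H8. Here the share of its change in bond order that N8-H8 has made at the transition state of the amino member, 5%, is smaller than that at the transition state of the methyl member, 33%. That leaves the new carbon-carbon bond at the neighbouring alkene carbon, C7-C4. For this one the share of its change in bond order that C7-C4 has made at the transition state of the methyl member, 43%, is smaller than that at the transition state of the amino member, 52%.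

Within the amino member itself, C7-C4 is further along than C6-H8 at the transition state of the amino member, and at the transition state of the amino member, C7-C4 is further along than N8-H8. How evenly do the bonds change in each case? By the index for that, the synchronicity at the transition state of the methyl member, 0.90, is larger than that at the transition state of the amino member, 0.38. Averaged over the three bonds, the mean share of their change in bond order that the three forming and breaking bonds have made at the transition state of the methyl member, 36%, is larger than that at the transition state of the amino member, 23%. As for the place of the saddle point on the path, the transition state is early in both members.

Where does each step end? Both products are ketenimines, `CCC(C)C=C=N` and `CC(C=C=N)CN`. For these, the reaction energy in electronic energy between the minima at the two ends of the path at ωB97M-V/def2-TZVP//B3LYP-D3(BJ)/def2-SVP in the gas phase for the amino member, -27.6 kcal/mol, is higher than that for the methyl member, -34.3 kcal/mol.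

Which feature of C6-H8 at the transition state goes along with the barrier in this pair?

In this pair the lower barrier in electronic energy above the complex of the two partners at ωB97M-V/def2-TZVP//B3LYP-D3(BJ)/def2-SVP in the gas phase goes with the larger share of its change in bond order that C6-H8 has made at the transition state.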